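The reaction `CC(=O)[CH:8]=[N+:3]=[N-:5].C[C:7](C)=[CH:9]C(=O)C(F)(F)F>>CC(=O)[C@H:8]1[N:3]=[N:5][C:7](C)(C)[C@H:9]1C(=O)C(F)(F)F` needs two new bonds, C8-C9 and N5-C7. C8-N3 drops to a single bond, and C9-C7 drops to a single bond. C8 carries the acetyl group, C9 the trifluoroacetyl group and C7 two methyl groups. The product is a ring of five atoms: C8, N3, N5, C7 and C9.

The step drawn here, read from left to right, is a 1,3-dipolar cycloaddition of a diazo compound to an alkene.

Where do the structures of this step come from? The saddle point and the minima on both sides were optimised at B3LYP-D3(BJ)/def2-SVP in the gas phase. At the saddle point the reacting atoms form a ring of five atoms. Every other level in this account is a single point on those geometries.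

How high is the barrier at the level of the geometry? Unless the sentence names something else, read every energy as electronic energy at B3LYP-D3(BJ)/def2-SVP in the gas phase and every barrier as measured from the separated molecules. The calculation finds a 14.1 kcal/mol barrier in electronic energy above the separated molecules at B3LYP-D3(BJ)/def2-SVP in the gas phase.

What do the single points give for the barrier? The first of them returns a 23.9 kcal/mol barrier in electronic energy above the separated molecules at B3LYP/6-31G(d)//B3LYP-D3(BJ)/def2-SVP in the gas phase. The second yields a 19.3 kcal/mol barrier in electronic energy above the separated molecules at B3LYP-D3(BJ)/def2-TZVP//B3LYP-D3(BJ)/def2-SVP in the gas phase. Then comes a 17.3 kcal/mol barrier in electronic energy above the separated molecules at M06-2X/6-311+G(d,p)//B3LYP-D3(BJ)/def2-SVP in the gas phase. The fourth single point supplies an 18.6 kcal/mol barrier in electronic energy above the separated molecules at ωB97M-V/def2-TZVP//B3LYP-D3(BJ)/def2-SVP in the gas phase, and the fifth a 22.1 kcal/mol barrier in electronic energy above the separated molecules at ωB97X-D/def2-TZVP//B3LYP-D3(BJ)/def2-SVP in the gas phase.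

What happens at the far end of the step, where the product stands against the two starting molecules? The level of the geometry assigns a -22.3 kcal/mol reaction energy in electronic energy between the separate, relaxed molecules of the two sides at B3LYP-D3(BJ)/def2-SVP in the gas phase. The single points, in the order used for the barriers, start with a -14.1 kcal/mol reaction energy in electronic energy between the separate, relaxed molecules of the two sides at B3LYP/6-31G(d)//B3LYP-D3(BJ)/def2-SVP in the gas phase and a -14.5 kcal/mol reaction energy in electronic energy between the separate, relaxed molecules of the two sides at B3LYP-D3(BJ)/def2-TZVP//B3LYP-D3(BJ)/def2-SVP in the gas phase. The third of them yields a -27.5 kcal/mol reaction energy in electronic energy between the separate, relaxed molecules of the two sides at M06-2X/6-311+G(d,p)//B3LYP-D3(BJ)/def2-SVP in the gas phase. The remaining two supply a -28.4 kcal/mol reaction energy in electronic energy between the separate, relaxed molecules of the two sides at ωB97M-V/def2-TZVP//B3LYP-D3(BJ)/def2-SVP in the gas phase and a -22.9 kcal/mol reaction energy in electronic energy between the separate, relaxed molecules of the two sides at ωB97X-D/def2-TZVP//B3LYP-D3(BJ)/def2-SVP in the gas phase.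

How far does each barrier stand from the one at the level of the geometry? Taking the levels in the same order, going from B3LYP-D3(BJ)/def2-SVP to B3LYP/6-31G(d)//B3LYP-D3(BJ)/def2-SVP, in electronic energy in the gas phase, raises the barrier, counted from the separated molecules, by 9.8 kcal/mol. For the second single point, going from B3LYP-D3(BJ)/def2-SVP to B3LYP-D3(BJ)/def2-TZVP//B3LYP-D3(BJ)/def2-SVP, in electronic energy in the gas phase, raises the barrier, counted from the separated molecules, by 5.2 kcal/mol. For the third, going from B3LYP-D3(BJ)/def2-SVP to M06-2X/6-311+G(d,p)//B3LYP-D3(BJ)/def2-SVP, in electronic energy in the gas phase, raises the barrier, counted from the separated molecules, by 3.2 kcal/mol. For the fourth, going from B3LYP-D3(BJ)/def2-SVP to ωB97M-V/def2-TZVP//B3LYP-D3(BJ)/def2-SVP, in electronic energy in the gas phase, raises the barrier, counted from the separated molecules, by 4.5 kcal/mol. For the fifth, going from B3LYP-D3(BJ)/def2-SVP to ωB97X-D/def2-TZVP//B3LYP-D3(BJ)/def2-SVP, in electronic energy in the gas phase, raises the barrier, counted from the separated molecules, by 8.0 kcal/mol.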